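Take the drawing of `C(=O)(c1c(O)c(c(O)[c:6]c1OC[CH:8]=[CH2:1])CC1=C(O)C(C(O)=C(C(C)=O)C1=O)(C)C)CCC>>C1Oc2c(C(=O)CCC)c(O)c(c([c:6]2[CH2:1][CH:8]1)O)CC1C(=O)C(=C(O)C(C)(C)C=1O)C(C)=O` and ask what sits around the reacting atoms. C6 is a carbon of the benzene ring, and as drawn it carries the radical and no substituent. One ring neighbour of C6 bears a hydroxyl group; the other bears an oxygen. That oxygen is joined to a methylene group, the methylene group to C8, and C8 is doubly bonded to the terminal carbon C1. The change drawn is an attack of an aryl radical on an allyl group that makes a six-membered ring.

What has to change? As drawn, C1-C6 forms and no bond breaks. C1-C8 becomes single, and the product is drawn with its radical on C8. The drawing carries no lengths, and a careful reader wants them before any talk of energy. How close are C1 and C6 at the saddle point, and how far has the double bond between C1 and C8 stretched there?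

The transition state has C1-C6 of length 2.33 Å in the transition structure and a C1-C8 distance of 1.35 Å at the transition state. The reactant side has a C1-C8 distance of 1.32 Å at the start of the path. The product side has C1-C6 measuring 1.51 Å in the path's last minimum and a C1-C8 distance of 1.48 Å at the path's end.

What, then, does the step cost, and what does it return? For the answer, counting starts at the path's first minimum, with gas-phase electronic energy. Behind energies and geometries stands the neural network potential OrbMol v2. The height of this step is a barrier that comes to 5.7 kcal/mol. One question remains: where does the step finish? The computation yields a reaction energy that comes to -39.6 kcal/mol between the two end minima. The path was traced from one initial conformer. The potential was built to copy ωB97M-V with def2-TZVPD.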